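`C[BH-:3](C)[O+:6]=[C:1]1CCC1`

Two methyl groups and one hydrogen, H3, sit on boron B3, and the fourth substituent on that boron is oxygen O6. O6 in turn is joined by a double bond to C1, a carbon of a cyclobutane ring, whose other two neighbours are ring methylene groups. The reaction is `C[BH-:3](C)[O+:6]=[C:1]1CCC1>>C[B:3](C)[O:6][CH:1]1CCC1`. As drawn, from left to right, this step is a hydride shift from boron to carbon in the Lewis adduct of a borane and a carbonyl compound.

The reactant is the adduct of dimethylborane and cyclobutanone. B3 carries a formal negative charge and O6 a formal positive charge, and the two cancel, leaving a neutral molecule. B3 has four neighbours in this drawing and C1 has three: O6 and the two methylene carbons. C1 bears no hydrogen. The ring contains four carbons, C1 and three methylene groups, and its one substituent is the oxygen at C1. H3 is the one atom that changes its partner. B3-H3 breaks and H3-C1 forms in the same step, and C1-O6 drops to a single bond. The methyl groups stay on B3 and the ring stays closed, with its carbon-carbon bonds as drawn in the reactant. The product `C[B:3](C)[O:6][CH:1]1CCC1` is neutral, with no formal charge on B3 or O6. What is new in it is the hydrogen on C1, which now bears the former H3, O6 and the two ring methylene carbons. B3 now has three neighbours, the two methyl carbons and O6, and O6 bears two single bonds, one to B3 and one to C1.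

Gas phase, electronic energies, barriers from the reactant at its lowest located minimum; the geometries come from B3LYP-D3(BJ)/def2-SVP. This step's barrier is 12.4 kcal/mol at B3LYP-D3(BJ)/def2-SVP and 11.5 kcal/mol at ωB97M-V/def2-TZVP: it moves by -0.9 kcal/mol. Over 120 steps of the class, computed alike, that change has a median of -1.8 kcal/mol; its middle eight tenths run from -2.6 kcal/mol to -0.8 kcal/mol: this step lies inside that span. What to allow for on a next step of this class computed alike: 1.0 kcal/mol around the barrier at B3LYP-D3(BJ)/def2-SVP with the class's median added, as in eight of ten or more of these steps. This step's own sum, 10.6 kcal/mol, misses its barrier at ωB97M-V/def2-TZVP by 0.9 kcal/mol: within the allowance; taken as it is, the barrier at B3LYP-D3(BJ)/def2-SVP misses that at ωB97M-V/def2-TZVP by 0.9 kcal/mol; this step is one of the 120 steps counted.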